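Groups at the reacting atoms, read off the drawing. The azide `COC[N:3]=[N+:1]=[N-:6]` carries a methoxymethyl group on N3: N3 is bonded to a methylene carbon, that carbon to an ether oxygen, and the oxygen to a methyl group. The oxygen therefore stands two bonds away from N3. N1 is the middle nitrogen of the azide, drawn with the formal plus charge. N6 is the terminal nitrogen, drawn with the formal minus charge, and it bears no substituent. The alkene `CN(C)[CH:7]=[CH2:9]` has a dimethylamino group on C7, with the amino nitrogen bonded directly to that carbon, and C7 also holds one hydrogen. C9 is the bare methylene end, with two hydrogens and no other group.

Written out, the step is `COC[N:3]=[N+:1]=[N-:6].CN(C)[CH:7]=[CH2:9]>>COC[N:3]1[N:1]=[N:6][C@@H:7](N(C)C)[CH2:9]1`.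

The step drawn here, read from left to right, is a 1,3-dipolar cycloaddition of an azide to an alkene.

Now the atoms, one at a time. The azide offers its two ends, N3 and N6, and the alkene offers C9 and C7. The labels pair them like this: the nitrogen with the methoxymethyl group goes to the methylene end, and the unsubstituted terminal nitrogen goes to the carbon with the dimethylamino group. Two bonds form, N3-C9 and N6-C7. Every connection drawn in the reactants is still there in the product. N3-N1 drops to a single bond. C9-C7 drops to a single bond as well.

The product `COC[N:3]1[N:1]=[N:6][C@@H:7](N(C)C)[CH2:9]1` has a five-membered ring made of N3, N1, N6, C7 and C9, and the formal charges are gone. The drawing has a double bond between N1 and N6. N3 keeps its methoxymethyl group and now has three single bonds, to N1, to C9 and to the methylene carbon of that group. C7 holds hydrogen, the dimethylamino group, N6 and C9, and it is drawn as a stereocentre with one configuration. C9 stands between N3 and C7 as a ring methylene.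

Note to self, the question for this step: how far have N3-C9 and N6-C7 come at the saddle point, and where does that put this step among its like? At the saddle point the reacting atoms form a ring of five atoms: N3, N1, N6, C7 and C9.

At B3LYP-D3(BJ)/def2-SVP in the gas phase: electronic energies, counted from the complex of the two partners; a bond's progress is the share made of its change in Wiberg bond order between the path's two ends. This step's barrier is 24.3 kcal/mol and its reaction energy -15.6 kcal/mol. At the saddle point N3-C9 measures 2.06 Å (bond order 0.38) and N6-C7 measures 2.22 Å (bond order 0.33). 37%: so far, on the mean, the two forming bonds have come at the saddle point; over 434 steps of the class, computed alike, the median is 35%, and the middle eight tenths run from 26% to 39%: this step lies inside that span. Of these steps the half with a reaction energy of -21.0 kcal/mol or under has its saddle points at a median of 34%, the other half at 37%: in this class the bonds have come less far at the saddle points of the more downhill steps; this step is of the less downhill half. Its class beside two others computed alike, in the order of their median reaction energies; each gives that median and the median of how far the bonds have come at the saddle points: 158 steps of the kind a 1,3-dipolar cycloaddition of an azimine to an alkyne: -51.5 kcal/mol, 30%; this step's own class, 434 steps: -21.0 kcal/mol, 35%; 67 steps of the kind a [1,7]-sigmatropic hydrogen shift: -3.7 kcal/mol, 49%. A next step of this step's class has 9 points to allow for around the class's median: eight of ten or more of its steps keep within that; less far the more downhill that next step is.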